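Problem. An amide comes apart into an imine and acetaldehyde: `C[C:2](=O)[N:6](C)[CH:3](C)CO>>C/[N:6]=[C:3](\C)CO.C[CH:2]=O`. How high is the barrier, and which of the bonds C2-H3 and N6-C2 has come further at the transition state? The convention for the answer is this: unless something else is named, an energy here is an electronic energy at B3LYP-D3/TZVP in the gas phase, and a barrier is counted from the reactant as the data set optimised it on its own. The RGD1 data set gives the energies, at B3LYP-D3/TZVP; ours, on the set's geometries, are the bond orders and charges, at B3LYP-D3(BJ)/def2-SVP; the set assigned the saddle point to this reaction with a trained classifier, and it reports no path followed from it at a DFT level.

Solution. Read the reactant `C[C:2](=O)[N:6](C)[CH:3](C)CO` as drawn. The nitrogen N6 carries three carbon groups: a methyl group, the acetyl carbon C2, and the carbon C3. C3 in turn holds a methyl group, a hydroxymethyl group and the hydrogen H3. On the product side there are two molecules, `C/[N:6]=[C:3](\C)CO` and `C[CH:2]=O`. In the aldehyde the former H3 is bonded to C2, and N6 belongs to the other molecule, the imine. Three bonds are therefore made or unmade. C2-H3 forms. C3-H3 breaks. N6-C2 breaks. C3-N6, single in the reactant, rises to a double bond in the imine.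

What kind of transition state does this ask for? The atoms that take part are C2, N6, C3 and H3, and each is a neighbour of the next, so they close a ring of four atoms. H3 has to be handed from C3 to C2 across that ring.

Where does H3 stand between its two carbons, and how stretched is the amide bond? The geometry from the calculation has lengths of 1.28 Å for C2-H3 and 1.48 Å for C3-H3 and 1.84 Å for N6-C2 at the transition state.

How far has each bond changed? One note on terms: charges are IAO charges and bond orders are Wiberg bond orders in the IAO basis, at B3LYP-D3(BJ)/def2-SVP on the data set's geometries. In these terms C2-H3 stands at 57% of its change in bond order at the transition state, and N6-C2 stands at 55% of its change in bond order. For the pair the problem asks about, C2-H3 and N6-C2 are about equally far along at the transition state. For the third bond, C3-H3 stands at 65% of its change in bond order at the transition state. And the bond that turns into the imine double bond? The calculation gives a C3-N6 bond order of 1.16.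

Is the hydrogen handed over with much charge on it? The calculation shows H3 with a charge of 0.08 e.

How high is the saddle point? The calculation gives a barrier in electronic energy at B3LYP-D3/TZVP in the gas phase (above the reactant as the data set optimised it on its own) that comes to 76.5 kcal/mol. What do the two products cost? The calculation gives a reaction energy in electronic energy at B3LYP-D3/TZVP in the gas phase (between the molecules of the two sides, each as the data set optimised it on its own) that comes to 33.3 kcal/mol. For the back reaction, aldehyde plus imine, it gives a 43.2 kcal/mol reverse barrier in electronic energy at B3LYP-D3/TZVP in the gas phase (above the separate products, each as the data set optimised it on its own).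

In short: a barrier of 76.5 kcal/mol in electronic energy at B3LYP-D3/TZVP in the gas phase (above the reactant as the data set optimised it on its own); C2-H3 and N6-C2 equally far along at the transition state.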